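Which bonds have to be made and broken in `CC(C)[C@@:9](C)([CH3:5])[S@@:2](C)=[O:7]>>CC(C)[C:9](C)=[CH2:5].C[S:2][OH:7]`, and what is each molecule on the two sides?

As drawn, from left to right, this step is a sulfoxide syn elimination.

Two bonds break, H5-C5 and C9-S2, and one forms, H5-O7: H5 passes from C5 to O7. C5-C9 rises to a double bond. The reactant is a sulfoxide. S2 carries a methyl group, O7 and C9, and is drawn as a stereocentre. C9 also holds a methyl group, an isopropyl group and C5, a methyl carbon that bears H5. One product is an alkene: C5 is its methylene end, and C9 bears the methyl group and the isopropyl group. The other product is a sulfenic acid: S2 carries the methyl group and O7, and O7 carries the former H5. The sulfur-oxygen bond is drawn double in the reactant and single in this product.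

Each reaction energy is taken between the separate, relaxed molecules of the two sides; one set of geometries, optimised at B3LYP-D3(BJ)/def2-SVP, serves both levels; electronic energies in the gas phase are used throughout. For this step the calculation gives a reaction energy of 15.9 kcal/mol at M06-2X/def2-TZVP and of 17.4 kcal/mol at ωB97M-V/def2-TZVP: a shift of +1.5 kcal/mol. In this class, with 87 steps counted, the shift has its median at +1.9 kcal/mol; +1.5 kcal/mol to +2.3 kcal/mol holds eight of ten; among those counted, this step lies at the lower end of that span. For a further step of this class, add 1.9 kcal/mol to its reaction energy at M06-2X/def2-TZVP to estimate the one at ωB97M-V/def2-TZVP, with a margin of 0.4 kcal/mol, as far as that span reaches from the median; the margin is on the shift between the two levels alone, not on how accurate either level is. Applied to this step, the rule turns 15.9 kcal/mol into 17.8 kcal/mol (plus 1.9 kcal/mol), against 17.4 kcal/mol at ωB97M-V/def2-TZVP; 0.4 kcal/mol apart, inside the margin.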